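One bond has to be made in `Clc1nc(NC(C)=O)nc2c1n([C@@H]1[C@H](OC(C)=O)[C@@H]([C@H](OC(C)=O)[CH:1]O1)OC(=O)C)cn2.O(C)C([CH:5]=[CH2:8])=O>>COC(=O)[CH:5][CH2:8][C@@H:1]1O[C@@H]([C@@H]([C@H](OC(=O)C)[C@@H]1OC(=O)C)OC(=O)C)n1c2c(nc(NC(C)=O)nc2Cl)nc1`: C1-C8 forms, and no drawn bond breaks. C8-C5, a double bond in the methyl acrylate, drops to a single bond. The change drawn is an addition of a carbon radical to an alkene with an acceptor group. The substrate contains a six-membered ring of five carbons and one oxygen. In that ring, C1 is bonded to the ring oxygen, to one hydrogen and to a carbon that bears an acetoxy group, which gives it three bonds as drawn. In the methyl acrylate, C8 is the methylene end of the alkene, and the ester group sits on C5. In the product, C1 has four bonds, and C5 has three: to the ester group, to C8 and to one hydrogen.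

Two questions are open at the saddle point. How long is the forming bond there, and how much has C8-C5 stretched? On the reactant side, the alkene has C8-C5 at 1.32 Å in the path's first minimum. The transition state shows a C1-C8 distance of 2.27 Å in the transition structure alongside a C8-C5 distance of 1.35 Å in the transition structure. The product side shows a C1-C8 distance of 1.53 Å at the path's product end and a C8-C5 distance of 1.48 Å at the product end of the path.

How high is the barrier, and where does the energy of the step stand? The origin of energies and geometries is a neural network potential named OrbMol v2. For these energies, gas-phase electronic energy is meant, measured from the complex of both partners. This step has a barrier that comes to 5.1 kcal/mol. For the step as a whole, the computation finds a reaction energy that comes to -26.1 kcal/mol between the two end minima. The barrier starts from one conformer and arrangement of the partners, and a lower one is not ruled out. The potential was built to copy ωB97M-V with def2-TZVPD.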